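The bonds we have to make can be read off this line, `[CH:7]#[N+:3][CH2-:5].CO[CH:2]=[CH2:4]>>CO[C@@H:2]1[CH:7]=[N:3][CH2:5][CH2:4]1`: C7-C2 forms and C5-C4 forms, and no connection between atoms is broken in the drawing. C2-C4 is drawn double in `[CH2:4]=[CH:2]OC` and drops to a single bond, and N3-C7 drops from a triple to a double bond. C2 carries the methoxy group on both sides of the arrow. C7 and C5 are the two carbon ends of `[CH:7]#[N+:3][CH2-:5]`, with N3 between them; N3 bears the positive formal charge and C5 the negative one. Join those two ends to C2 and C4 and a ring of five atoms closes, C2, C7, N3, C5 and C4, in `CO[C@@H]1C=NCC1`. The step drawn here, read from left to right, is a 1,3-dipolar cycloaddition of a nitrile ylide to an alkene.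

We have one set of geometries to work with. The saddle point and the minima on both sides are optimised at B3LYP-D3(BJ)/def2-SVP, and every other level we talk about today is a single point on those geometries. How high is the saddle point, then, and how far does that number differ from one level to the next? Unless something else is named, an energy here is an electronic energy at B3LYP-D3(BJ)/def2-SVP in the gas phase and a barrier is counted from the separated molecules.

We take the shifts before the barriers, one level at a time, with the geometry's own level as our reference. For the first single point we keep the functional and change the basis set, and in electronic energy in the gas phase, the change from B3LYP-D3(BJ)/def2-SVP to B3LYP-D3(BJ)/6-31G(d)//B3LYP-D3(BJ)/def2-SVP lowers the barrier, counted from the separated molecules, by 1.7 kcal/mol. For the second we keep the basis set and change the functional, and in electronic energy in the gas phase, the change from B3LYP-D3(BJ)/def2-SVP to ωB97X-D/def2-SVP//B3LYP-D3(BJ)/def2-SVP raises the barrier, counted from the separated molecules, by 2.3 kcal/mol. Two levels remain on our list, and each differs from the geometry's own in both functional and basis set. For the third, in electronic energy in the gas phase, the change from B3LYP-D3(BJ)/def2-SVP to M06-2X/6-311+G(d,p)//B3LYP-D3(BJ)/def2-SVP raises the barrier, counted from the separated molecules, by 1.3 kcal/mol. For the fourth, in electronic energy in the gas phase, the change from B3LYP-D3(BJ)/def2-SVP to ωB97M-V/def2-TZVP//B3LYP-D3(BJ)/def2-SVP raises the barrier, counted from the separated molecules, by 2.6 kcal/mol.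

Now the barriers themselves, in the same order. Our reference number is a barrier that comes to 8.9 kcal/mol above the separated molecules, in electronic energy at B3LYP-D3(BJ)/def2-SVP in the gas phase. The first single point gives a barrier that comes to 7.2 kcal/mol above the separated molecules, in electronic energy at B3LYP-D3(BJ)/6-31G(d)//B3LYP-D3(BJ)/def2-SVP in the gas phase. The second brings a barrier that comes to 11.2 kcal/mol above the separated molecules, in electronic energy at ωB97X-D/def2-SVP//B3LYP-D3(BJ)/def2-SVP in the gas phase. With the third we write down a barrier that comes to 10.2 kcal/mol above the separated molecules, in electronic energy at M06-2X/6-311+G(d,p)//B3LYP-D3(BJ)/def2-SVP in the gas phase. The fourth completes the column with a barrier that comes to 11.5 kcal/mol above the separated molecules, in electronic energy at ωB97M-V/def2-TZVP//B3LYP-D3(BJ)/def2-SVP in the gas phase.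

There is still the far end of the path to fill in, where the ring of five atoms stands against the two starting molecules. What does the board say there, level by level? The geometry's own level has a reaction energy of -64.4 kcal/mol between the separate, relaxed molecules of the two sides, in electronic energy at B3LYP-D3(BJ)/def2-SVP in the gas phase. The first single point has a reaction energy of -68.8 kcal/mol between the separate, relaxed molecules of the two sides, in electronic energy at B3LYP-D3(BJ)/6-31G(d)//B3LYP-D3(BJ)/def2-SVP in the gas phase. The second has a reaction energy of -72.9 kcal/mol between the separate, relaxed molecules of the two sides, in electronic energy at ωB97X-D/def2-SVP//B3LYP-D3(BJ)/def2-SVP in the gas phase. The third has a reaction energy of -70.1 kcal/mol between the separate, relaxed molecules of the two sides, in electronic energy at M06-2X/6-311+G(d,p)//B3LYP-D3(BJ)/def2-SVP in the gas phase. The fourth has a reaction energy of -71.2 kcal/mol between the separate, relaxed molecules of the two sides, in electronic energy at ωB97M-V/def2-TZVP//B3LYP-D3(BJ)/def2-SVP in the gas phase.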